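`Cl/[CH:2]=[CH:6]\[CH:1]=[CH2:8].c1csc([CH:7]=[O:9])c1`

I look at the groups first. A chlorine sits on C2, at one end of the diene `[CH2:8]=[CH:1]/[CH:6]=[CH:2]\Cl`. The other end, C8, carries no group. A thiophene ring sits on C7, the carbonyl carbon of `[O:9]=[CH:7]c1cccs1`, and O9 is bonded to C7. I write the whole step down: `Cl/[CH:2]=[CH:6]\[CH:1]=[CH2:8].c1csc([CH:7]=[O:9])c1>>Cl[C@@H:2]1[CH:6]=[CH:1][CH2:8][C@@H:7](c2cccs2)[O:9]1`.

The step drawn here, read from left to right, is a hetero-Diels-Alder reaction of a diene with a heterodienophile.

Now I read the bonds. C8-C7 forms. C2-O9 forms. C8-C1, C6-C2 and C7-O9 each drop to a single bond. C1-C6 rises to a double bond. The saddle point is endo, and its reacting atoms form a ring of six.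

What would one expect from these structures? The forecaster reasoned that chlorine would draw electron density out of the diene. It reasoned that the match with an aldehyde would be poor. The thiophene ring should activate the carbonyl only mildly. The forecaster judged a carbonyl group to be a sluggish partner for a diene. For the energy of reaction, two pi bonds would give way to two new sigma bonds. The forecaster thought the strong carbonyl pi bond would keep the release below that of an all-carbon case. Some conjugation between the thiophene ring and the carbonyl should also be lost. Energy should still be released overall.

I need numbers now. Energies are given in electronic energy at ωB97M-V/def2-TZVP//B3LYP-D3(BJ)/def2-SVP in the gas phase, unless something else is named, and a barrier is counted from the separated molecules.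

The calculation finds a barrier of 33.1 kcal/mol in electronic energy above the separated molecules at ωB97M-V/def2-TZVP//B3LYP-D3(BJ)/def2-SVP in the gas phase. The blind forecast of 28.0 kcal/mol for the barrier in electronic energy above the separated molecules at ωB97M-V/def2-TZVP//B3LYP-D3(BJ)/def2-SVP in the gas phase came out 5.1 kcal/mol too low.

From where do I count? The separated molecules are one start. The complex of the two partners is another, and that start yields a barrier of 33.9 kcal/mol in electronic energy above the complex of the two partners at ωB97M-V/def2-TZVP//B3LYP-D3(BJ)/def2-SVP in the gas phase.

I check the distance between the two starts on the level of the geometries. Counted from the complex of the two partners the barrier in electronic energy at B3LYP-D3(BJ)/def2-SVP in the gas phase is 3.2 kcal/mol higher than counted from the separated molecules. Keep basis-set superposition in mind: with a double-zeta basis, partners that sit close use each other's basis functions, so the complex and the saddle point both come out a few kcal/mol too low relative to the separated molecules.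

Next I keep the geometries and change the method. On the geometries optimised at B3LYP-D3(BJ)/def2-SVP, the saddle point's and those of the minima on both sides, the barrier in electronic energy above the separated molecules in the gas phase comes to 27.4 kcal/mol at B3LYP-D3(BJ)/def2-SVP, 25.4 kcal/mol at PBE0-D3(BJ)/def2-SVP, 34.1 kcal/mol at ωB97X-D/6-311+G(d,p), 35.9 kcal/mol at ωB97X-D/def2-TZVP and 33.1 kcal/mol at ωB97M-V/def2-TZVP.

I take the shifts one at a time. Going from B3LYP-D3(BJ)/def2-SVP to PBE0-D3(BJ)/def2-SVP//B3LYP-D3(BJ)/def2-SVP, in electronic energy in the gas phase, lowers the barrier, counted from the separated molecules, by 2.0 kcal/mol. Then, going from B3LYP-D3(BJ)/def2-SVP to ωB97X-D/6-311+G(d,p)//B3LYP-D3(BJ)/def2-SVP, in electronic energy in the gas phase, raises the barrier, counted from the separated molecules, by 6.7 kcal/mol. Also, going from B3LYP-D3(BJ)/def2-SVP to ωB97X-D/def2-TZVP//B3LYP-D3(BJ)/def2-SVP, in electronic energy in the gas phase, raises the barrier, counted from the separated molecules, by 8.5 kcal/mol.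

I add the solvents last. Going from the gas phase to a conductor-like polarizable continuum model of acetonitrile at B3LYP-D3(BJ)/def2-SVP, in electronic energy, raises the barrier, counted from the separated molecules, by 2.2 kcal/mol. Then, going from the gas phase to the SMD (solvation model based on density) continuum model of acetonitrile at B3LYP-D3(BJ)/def2-SVP, in electronic energy, raises the barrier, counted from the separated molecules, by 1.5 kcal/mol. Also, going from the gas phase to a conductor-like polarizable continuum model of toluene at B3LYP-D3(BJ)/def2-SVP, in electronic energy, raises the barrier, counted from the separated molecules, by 1.1 kcal/mol.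

Where does the step lead? The path ends with a reaction energy of -20.6 kcal/mol in electronic energy between the minima at the two ends of the path at ωB97M-V/def2-TZVP//B3LYP-D3(BJ)/def2-SVP in the gas phase. I also note a reaction energy of -16.5 kcal/mol in electronic energy between the minima at the two ends of the path at B3LYP-D3(BJ)/def2-SVP in the gas phase. I finally count a reaction energy of -27.5 kcal/mol in electronic energy between the separate, relaxed molecules of the two sides at ωB97M-V/def2-TZVP//B3LYP-D3(BJ)/def2-SVP in the gas phase. The blind forecast of -14.0 kcal/mol for the reaction energy in electronic energy between the separate, relaxed molecules of the two sides at ωB97M-V/def2-TZVP//B3LYP-D3(BJ)/def2-SVP in the gas phase came out 13.5 kcal/mol too high.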